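`[CH:5]#[N+:4][CH2-:3].C/[CH:2]=[CH:8]\CC#N`

I start with the bonds: C5-C2 and C3-C8 have to form, and the reaction as drawn is `[CH:5]#[N+:4][CH2-:3].C/[CH:2]=[CH:8]\CC#N>>C[C@@H:2]1[CH:5]=[N:4][CH2:3][C@@H:8]1CC#N`. No bond breaks as drawn. C2-C8 drops to a single bond, and N4-C5 drops from a triple to a double bond. C5 is the carbon at the end of the triple bond to the positively charged N4, and C3 is the methylene end with the negative charge. On the alkene, C2 carries the methyl group and C8 carries the chain that ends in the cyano group. The product holds a five-membered ring with one nitrogen in it.

As drawn, from left to right, this step is a 1,3-dipolar cycloaddition of a nitrile ylide to an alkene.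

So what is open? How high is the barrier of this one saddle point? In which kind of energy do I quote it? From which starting point do I count it? I take these in turn.

I need a convention, so I fix one now. What follows is electronic energy at ωB97M-V/def2-TZVP on geometries from B3LYP-D3(BJ)/def2-SVP in the gas phase, with each barrier counted from the separated molecules, wherever nothing else is named. For this saddle point the calculation gives a barrier that comes to 7.8 kcal/mol in electronic energy above the separated molecules at ωB97M-V/def2-TZVP//B3LYP-D3(BJ)/def2-SVP in the gas phase. I keep that as my reference and go through the kinds of energy one at a time. The structure of the saddle point stays the same throughout; only the quantity I quote changes.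

Next I write down a barrier that comes to 9.3 kcal/mol in electronic energy with zero-point energy above the separated molecules at ωB97M-V/def2-TZVP//B3LYP-D3(BJ)/def2-SVP in the gas phase. At B3LYP-D3(BJ)/def2-SVP in the gas phase, electronic energy with zero-point energy in place of electronic energy raises the barrier, counted from the separated molecules, by 1.5 kcal/mol.

Now enthalpy. The enthalpy of activation is the enthalpy of the saddle point minus the enthalpy of the starting point of the count. I note a barrier that comes to 8.6 kcal/mol in enthalpy above the separated molecules at ωB97M-V/def2-TZVP//B3LYP-D3(BJ)/def2-SVP in the gas phase. At B3LYP-D3(BJ)/def2-SVP in the gas phase, enthalpy in place of electronic energy moves the barrier, counted from the separated molecules, by 0.8 kcal/mol: the two values count as about the same.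

Then free energy. Here I get a barrier that comes to 21.5 kcal/mol in free energy (harmonic, 1 atm) above the separated molecules at ωB97M-V/def2-TZVP//B3LYP-D3(BJ)/def2-SVP in the gas phase. At B3LYP-D3(BJ)/def2-SVP in the gas phase, free energy (harmonic, 1 atm) in place of electronic energy raises the barrier, counted from the separated molecules, by 13.7 kcal/mol.

Now the treatment of the low modes. The same saddle point comes with a barrier that comes to 21.6 kcal/mol in free energy (low modes after Grimme, 1 atm) above the separated molecules at ωB97M-V/def2-TZVP//B3LYP-D3(BJ)/def2-SVP in the gas phase. At B3LYP-D3(BJ)/def2-SVP in the gas phase, free energy (low modes after Grimme, 1 atm) in place of electronic energy raises the barrier, counted from the separated molecules, by 13.8 kcal/mol.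

Last, the standard state. I switch it and find a barrier that comes to 19.6 kcal/mol in free energy (harmonic, 1 M) above the separated molecules at ωB97M-V/def2-TZVP//B3LYP-D3(BJ)/def2-SVP in the gas phase. With the low modes treated as well, I have a barrier that comes to 19.7 kcal/mol in free energy (low modes after Grimme, 1 M) above the separated molecules at ωB97M-V/def2-TZVP//B3LYP-D3(BJ)/def2-SVP in the gas phase.

Where does the count begin? Two partners offer two zeros: the separated molecules and the complex that they form. Counted from the complex of the two partners the barrier in electronic energy at B3LYP-D3(BJ)/def2-SVP in the gas phase is 5.4 kcal/mol higher than counted from the separated molecules. The depth of the complex is no sharp number here: in a double-zeta basis close partners borrow each other's basis functions, and that lowers both the complex and the transition state by a few kcal/mol against the separated molecules. Up to here every count began at the separated molecules. Now I move the zero to the complex.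

From there I get a barrier that comes to 12.2 kcal/mol in electronic energy above the complex of the two partners at ωB97M-V/def2-TZVP//B3LYP-D3(BJ)/def2-SVP in the gas phase. In enthalpy I note a barrier that comes to 11.6 kcal/mol in enthalpy above the complex of the two partners at ωB97M-V/def2-TZVP//B3LYP-D3(BJ)/def2-SVP in the gas phase. In free energy I write down a barrier that comes to 16.1 kcal/mol in free energy (harmonic, 1 atm) above the complex of the two partners at ωB97M-V/def2-TZVP//B3LYP-D3(BJ)/def2-SVP in the gas phase. With the low modes treated, I have a barrier that comes to 14.7 kcal/mol in free energy (low modes after Grimme, 1 atm) above the complex of the two partners at ωB97M-V/def2-TZVP//B3LYP-D3(BJ)/def2-SVP in the gas phase.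

Where does the step lead? One end of the path is the complex, and the other end is the ring product.

The step shows a -64.4 kcal/mol reaction energy in electronic energy between the minima at the two ends of the path at B3LYP-D3(BJ)/def2-SVP in the gas phase.

The path has a -71.7 kcal/mol reaction energy in electronic energy between the minima at the two ends of the path at ωB97M-V/def2-TZVP//B3LYP-D3(BJ)/def2-SVP in the gas phase.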